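`CC(=O)OCc1cc2[c:3]([C:1](=[O:7])[O-:2])[n:4][o:5][c:10]2cc1F`

The carboxylate carbon C1 is bonded to C3 of a five-membered ring, in which C3 is joined to N4, N4 to O5 and O5 to C10, a carbon of the fused benzene ring. That benzene ring also carries a fluorine atom and an acetoxymethyl group on neighbouring carbons. The reaction as drawn is `CC(=O)OCc1cc2[c:3]([C:1](=[O:7])[O-:2])[n:4][o:5][c:10]2cc1F>>CC(=O)OCc1cc([C:3]#[N:4])[c:10]([O-:5])cc1F.[C:1](=[O:7])=[O:2]`. The step drawn here, read from left to right, is a Kemp decarboxylation, in which a 1,2-benzisoxazole-3-carboxylate loses carbon dioxide as the N-O bond breaks, drawn as one step. Two bonds break: C1-C3, which sets C1 free with O2 and O7 as carbon dioxide, and N4-O5, which opens the five-membered ring. C3 and N4 make up the cyano group on the right, and the formal negative charge stands on O2 on the left and on O5 on the right. How high is the saddle point between these two ends? How does that height read in each kind of energy, and how at each level of theory?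

Energies are given in electronic energy at ωB97M-V/def2-TZVP//B3LYP-D3(BJ)/ma-def2-SVP (with p functions on hydrogen) in a conductor-like polarizable continuum model of acetonitrile and a barrier is counted from the reactant at its lowest located minimum, unless something else is named; the geometries were optimised in that medium too. The saddle point of this step carries a barrier of 27.0 kcal/mol above the reactant at its lowest located minimum, in electronic energy at ωB97M-V/def2-TZVP//B3LYP-D3(BJ)/ma-def2-SVP (with p functions on hydrogen) in a conductor-like polarizable continuum model of acetonitrile. Next in the series stands a barrier of 24.1 kcal/mol above the reactant at its lowest located minimum, in electronic energy with zero-point energy at ωB97M-V/def2-TZVP//B3LYP-D3(BJ)/ma-def2-SVP (with p functions on hydrogen) in a conductor-like polarizable continuum model of acetonitrile. The enthalpy of activation is the enthalpy of the saddle point minus that of the reactant, each being its electronic energy plus zero-point energy, thermal energy and the pressure-volume term. For this step the calculation places a barrier of 24.6 kcal/mol above the reactant at its lowest located minimum, in enthalpy at ωB97M-V/def2-TZVP//B3LYP-D3(BJ)/ma-def2-SVP (with p functions on hydrogen) in a conductor-like polarizable continuum model of acetonitrile. The harmonic treatment brings a barrier of 23.4 kcal/mol above the reactant at its lowest located minimum, in free energy (harmonic, 1 atm) at ωB97M-V/def2-TZVP//B3LYP-D3(BJ)/ma-def2-SVP (with p functions on hydrogen) in a conductor-like polarizable continuum model of acetonitrile. With the low modes handled after Grimme, the step has a barrier of 23.7 kcal/mol above the reactant at its lowest located minimum, in free energy (low modes after Grimme, 1 atm) at ωB97M-V/def2-TZVP//B3LYP-D3(BJ)/ma-def2-SVP (with p functions on hydrogen) in a conductor-like polarizable continuum model of acetonitrile. Passing to the other standard state, the harmonic treatment carries a barrier of 23.4 kcal/mol above the reactant at its lowest located minimum, in free energy (harmonic, 1 M) at ωB97M-V/def2-TZVP//B3LYP-D3(BJ)/ma-def2-SVP (with p functions on hydrogen) in a conductor-like polarizable continuum model of acetonitrile. The low-mode treatment there carries a barrier of 23.7 kcal/mol above the reactant at its lowest located minimum, in free energy (low modes after Grimme, 1 M) at ωB97M-V/def2-TZVP//B3LYP-D3(BJ)/ma-def2-SVP (with p functions on hydrogen) in a conductor-like polarizable continuum model of acetonitrile.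

The geometries stay fixed for the second question. Level after level on the same structures (the saddle point and the minima on both sides, from B3LYP-D3(BJ)/ma-def2-SVP (with p functions on hydrogen)), the barrier in electronic energy above the reactant at its lowest located minimum in a conductor-like polarizable continuum model of acetonitrile reads 19.3 kcal/mol at B3LYP-D3(BJ)/ma-def2-SVP (with p functions on hydrogen), 16.5 kcal/mol at B3LYP-D3(BJ)/def2-TZVP, 28.1 kcal/mol at M06-2X/def2-TZVP, 23.4 kcal/mol at PBE0-D3(BJ)/def2-TZVP and 27.0 kcal/mol at ωB97M-V/def2-TZVP.

Where does the path lead? The path ends with a -28.5 kcal/mol reaction energy between the minima at the two ends of the path, in electronic energy at B3LYP-D3(BJ)/ma-def2-SVP (with p functions on hydrogen) in a conductor-like polarizable continuum model of acetonitrile. The step shows a -29.5 kcal/mol reaction energy between the minima at the two ends of the path, in electronic energy at ωB97M-V/def2-TZVP//B3LYP-D3(BJ)/ma-def2-SVP (with p functions on hydrogen) in a conductor-like polarizable continuum model of acetonitrile.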